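`O=[N:8][N:3]1[CH2:2][CH2:6]1`

The nitroso group sits on N3, the nitrogen atom of a three-membered ring whose other two members are the methylene carbons C2 and C6. N8 is the nitroso nitrogen: it carries the oxygen atom by a double bond and is tied to the ring by the single bond N3-N8. C2 and C6 bear two hydrogen atoms each and no other group, and they are bonded to each other as well as to N3. The reactant carries no formal charge.

The reaction as drawn is `O=[N:8][N:3]1[CH2:2][CH2:6]1>>O=[N+:8]=[N-:3].[CH2:2]=[CH2:6]`. As drawn, from left to right, this step is a cheletropic loss of nitrous oxide from an N-nitrosoaziridine. The bond orders are of Wiberg's kind, in the IAO basis.

Comparing the two sides, C2-N3 and C6-N3 break, so the ring opens and N3 keeps N8 as its one neighbour. C2-C6 rises to a double bond. The two methylene carbons leave as `C=C`. N3-N8 rises to a double bond. The oxygen atom, N8 and N3 leave as `[N-:3]=[N+:8]=O`, drawn with a formal positive charge on N8 and a formal negative charge on N3. Every bond that changes links two atoms already bonded in the reactant.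

Three things stay open: the height of the climb, the place of the transition state on the path, and the energy of the products against that of the reactant. The level is B3LYP-D3(BJ)/def2-SVP in the gas phase and the energies are given in electronic energy, unless something else is named; a barrier is counted from the minimum at the reactant end of the path.

What lengths and bond orders do C2-N3 and C6-N3 show at the first point looked at here, and what energy stands beside them? At 3% of the stretch of the path in which the bonds change the electronic energy at B3LYP-D3(BJ)/def2-SVP in the gas phase is 10.3 kcal/mol above the minimum at the reactant end of the path, with C2-N3 at 1.53 Å (bond order 0.90), C6-N3 at 1.49 Å (0.90).

Where does the transition state lie? The transition state comes at 44% of the stretch of the path in which the bonds change. How high does it stand? The computed profile has a barrier of 25.6 kcal/mol in electronic energy above the minimum at the reactant end of the path at B3LYP-D3(BJ)/def2-SVP in the gas phase. Beside it stands a barrier of 29.3 kcal/mol in electronic energy above the minimum at the reactant end of the path at ωB97M-V/def2-TZVP//B3LYP-D3(BJ)/def2-SVP in the gas phase. How far have the bond changes come at that transition state? Judged by how far the bond changes have come at the transition state, 44% on average (under 40% early, over 60% late), the transition state is central; the per cent of the stretch says where it lies on the way, which is another measure. Along the path the bonds change in one stage.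

C2-N3 and C6-N3 are again the bonds to look at: at 96% of the stretch of the path in which the bonds change the electronic energy at B3LYP-D3(BJ)/def2-SVP in the gas phase is 0.9 kcal/mol below the minimum at the reactant end of the path, with C2-N3 at 2.51 Å (bond order 0.03), C6-N3 at 2.22 Å (0.09). At 96% of that stretch the path is not yet at its end: the energy there lies 25.2 kcal/mol above the minimum at the product end of the path. For the whole step the calculation finds a reaction energy in electronic energy between the minima at the two ends of the path at B3LYP-D3(BJ)/def2-SVP in the gas phase that comes to -26.1 kcal/mol.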